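Here is our step for today; read it with me from left to right: `CC(=O)[C:5]#[N+:8][O-:4].C[C:2]#[C:3]CO>>CC(=O)[c:5]1[n:8][o:4][c:2](C)[c:3]1CO`. The forecaster thought at once of a single pass, with both new bonds forming in the same transition state but to unequal degrees. As drawn, from left to right, this step is a 1,3-dipolar cycloaddition of a nitrile oxide to an alkyne. Partner A is `CC(=O)[C:5]#[N+:8][O-:4]`, which bears O4, C5 and N8, and partner B is `C[C:2]#[C:3]CO`, which bears C2 and C3.

Now read the structures. C5 carries the acetyl group, C2 carries a methyl group and C3 carries a hydroxymethyl group. C5-C3 and O4-C2 are the two bonds that form, and the ring that closes has five atoms.

What would you do with that, knowing nothing else? The forecaster reasoned that the acetyl group would pull electron density out of the dipole. It expected C5 to become the more electrophilic end for that reason. It judged that the alkyne would then be better matched through the carbon-carbon contact. It guessed a length for each forming bond, and it guessed the longer one for O4-C2.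

And the barrier? The forecaster reasoned that the step should be strongly exergonic, and that the acetyl group should lower the empty orbital of the dipole. It guessed a free energy barrier above the prereactive complex from those two points. And the look of the transition state? The forecaster concluded that it should lie early, since the product should lie downhill and the forming bonds should still be long.

Now open the calculation and start with geometry. How long are the forming bonds at the saddle point? The optimised structure has C5-C3 measuring 2.31 Å at the transition state. The forecast of 2.20 Å for C5-C3 was 0.11 Å too short, which counts as a hit. What about the oxygen end of the dipole? At O4 you find O4-C2 measuring 2.47 Å. The forecast of 2.40 Å for O4-C2 was 0.07 Å too short, which counts as a hit. For scale, compare C5-C3 measuring 1.44 Å at the product end of the path and O4-C2 measuring 1.36 Å.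

Lengths are one measure, and bond orders are another. By bond order is meant the Wiberg bond order in the IAO basis, by charge the IAO charge, at B3LYP-D3(BJ)/def2-SVP. You can read a bond order of 0.23 for C5-C3 at the transition state and a bond order of 0.15 for O4-C2. Three more bonds change on the way, and they show a bond order of 1.49 for N8-O4, a bond order of 2.03 for C5-N8 and a bond order of 2.56 for C3-C2. C5-C3 has covered 19% of the way to its product bond order, and O4-C2 has covered 13% of the way to its product bond order. The two forming bonds have made 16% of their change in bond order on average. The blind forecast that the transition state would be early holds: the saddle point is early.

Now the order of events. Along the path O4-C2 lags behind C5-C3, and the calculation reports a synchronicity of 0.80 at the transition state. The path has a single stage.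

Turn now to energies. What follows is free energy (harmonic, 1 atm) at ωB97M-V/def2-TZVP on geometries from B3LYP-D3(BJ)/def2-SVP in the gas phase wherever nothing else is named, with each barrier counted from the complex of the two partners. Start with the frontier orbitals of the two partners. The gap from the HOMO of partner B to the LUMO of partner A at B3LYP-D3(BJ)/def2-SVP, 4.7 eV, is smaller than the gap from the HOMO of partner A to the LUMO of partner B at B3LYP-D3(BJ)/def2-SVP, 8.3 eV. What does it cost to bend the partners into shape? The electronic distortion energy of partner B at B3LYP-D3(BJ)/def2-SVP in the gas phase, 8.5 kcal/mol, is smaller than that of partner A, 16.7 kcal/mol. Now bring the interaction in. The 16.7 kcal/mol of electronic energy to distort partner A, the 8.5 kcal/mol of electronic energy to distort partner B and the electronic interaction energy of -21.5 kcal/mol between them add up to the barrier of 3.7 kcal/mol in electronic energy above the separated molecules at B3LYP-D3(BJ)/def2-SVP in the gas phase.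

What does the whole step deliver? Here the calculation arrives at a reaction energy in free energy (harmonic, 1 atm) between the minima at the two ends of the path at ωB97M-V/def2-TZVP//B3LYP-D3(BJ)/def2-SVP in the gas phase that comes to -76.2 kcal/mol. And how high is the climb from the complex? The step has to pass a 20.6 kcal/mol barrier in free energy (harmonic, 1 atm) above the complex of the two partners at ωB97M-V/def2-TZVP//B3LYP-D3(BJ)/def2-SVP in the gas phase. The blind forecast of 15.0 kcal/mol for the barrier in free energy (harmonic, 1 atm) above the complex of the two partners at ωB97M-V/def2-TZVP//B3LYP-D3(BJ)/def2-SVP in the gas phase was 5.6 kcal/mol too low.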